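The ring of atoms in which the bonds change has six members at the saddle point, in a boat shape, and you can trace them in the reaction as drawn: `COC[C:7]([O:3][CH2:9][CH:2]=[CH2:1])=[S:6]>>COC[C:7](=[O:3])[S:6][CH2:1][CH:2]=[CH2:9]`. The step drawn here, read from left to right, is a concerted [3,3] rearrangement of an O-allylic thiono compound to the S-allylic thiolo compound. What is the starting molecule? C7 carries the methoxymethyl group, a double bond to S6 and a single bond to O3. O3 bears an allyl chain, joined through its methylene carbon C9, and the chain ends in the double bond between C2 and C1. Which bonds change? The new bond S6-C1 forms, and O3-C9 breaks. C7-O3 rises to a double bond, and S6-C7 drops to a single bond. Along the chain, C9-C2 rises to a double bond, and C2-C1 drops to a single bond. What is new in the product? C7 bears a carbonyl oxygen, O3, and S6 bears the allyl chain through C1, with C9 as its terminal methylene carbon. Measured from the reactant at its lowest located minimum, the two barriers share one level, B3LYP-D3(BJ)/def2-SVP, which also gave geometries and harmonic frequencies; the gas counts as ideal, 1 atm, 298.15 K; in this class one molecule passes through the saddle point. Three terms lead from the electronic barrier to the free energy of activation: zero-point energy, thermal enthalpy, and minus the temperature times the entropy, each as a change. This step's barrier goes from 28.2 kcal/mol in electronic energy to 27.2 kcal/mol in free energy: by -1.0 kcal/mol. Counted over 236 of the class's steps, the correction has a median of -0.9 kcal/mol; the middle four fifths reach from -1.6 kcal/mol to -0.1 kcal/mol; the step told here lies inside that range. The rule to carry over: electronic barrier less 0.9 kcal/mol gives the barrier in free energy, within 0.8 kcal/mol for at least four in five counted steps. Checked on this step itself: 27.3 kcal/mol from the rule, 27.2 kcal/mol from the calculation, a distance of 0.1 kcal/mol, inside the margin.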